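Bonds to track in `COC[CH:6]=[CH2:5].CC(C)[C:1](=[O:8])[O:3][OH:2]>>COC[C@@H:6]1[CH2:5][O:2]1.CC(C)[C:1]([OH:8])=[O:3]`: C5-O2 and C6-O2 form, H2-O8 forms, O2-H2 breaks and O2-O3 breaks. As drawn, from left to right, this step is an epoxidation of an alkene by a peracid (the Prilezhaev reaction). Reading the drawing: O2 comes out of the peroxy chain of `CC(C)[C:1](=[O:8])[O:3][OH:2]` and ends up bridging C5 and C6, the two alkene carbons of `[CH2:5]=[CH:6]COC`. H2 starts on O2 and ends on O8, the carbonyl oxygen. C5-C6 drops to a single bond. O3-C1 rises to a double bond, and C1-O8 drops to a single bond. The isopropyl group stays on C1 and the methoxymethyl group stays on C6, both untouched as drawn. One product, `COC[C@@H]1CO1`, carries a three-membered ring of two carbons and one oxygen; the other is the acid `CC(C)C(=O)O`.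

Now the thing these notes are for. The barrier of this saddle point comes as several numbers, each of them correct, so I want them straight for later. Which kind of energy is being quoted? Where is the zero? How far does the number move from one kind of energy to the next, and what does the standard state do to it?

Baseline convention: what follows is electronic energy at ωB97M-V/def2-TZVP on geometries from B3LYP-D3(BJ)/def2-SVP in the gas phase, with each barrier counted from the separated molecules, wherever nothing else is named. The bare number for this saddle point is a barrier of 24.5 kcal/mol at ωB97M-V/def2-TZVP//B3LYP-D3(BJ)/def2-SVP in the gas phase, in electronic energy, above the separated molecules.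

Step one up the ladder is zero-point energy, which brings a barrier of 24.5 kcal/mol at ωB97M-V/def2-TZVP//B3LYP-D3(BJ)/def2-SVP in the gas phase, in electronic energy with zero-point energy, above the separated molecules. Written as a shift, at B3LYP-D3(BJ)/def2-SVP in the gas phase, electronic energy with zero-point energy in place of electronic energy moves the barrier, counted from the separated molecules, by 0.0 kcal/mol: the two values count as about the same.

Enthalpy comes next, with a barrier of 24.3 kcal/mol at ωB97M-V/def2-TZVP//B3LYP-D3(BJ)/def2-SVP in the gas phase, in enthalpy, above the separated molecules. As a difference, at B3LYP-D3(BJ)/def2-SVP in the gas phase, enthalpy in place of electronic energy moves the barrier, counted from the separated molecules, by 0.2 kcal/mol: the two values count as about the same.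

Then free energy, with every mode harmonic: the calculation has a barrier of 36.1 kcal/mol at ωB97M-V/def2-TZVP//B3LYP-D3(BJ)/def2-SVP in the gas phase, in free energy (harmonic, 1 atm), above the separated molecules. Seen as a shift, at B3LYP-D3(BJ)/def2-SVP in the gas phase, free energy (harmonic, 1 atm) in place of electronic energy raises the barrier, counted from the separated molecules, by 11.6 kcal/mol.

Soft modes get their own treatment. The scheme after Grimme gives each vibration an entropy between that of a harmonic oscillator and that of a free rotor, closer to the rotor the softer the vibration, and it keeps zero-point energy and enthalpy harmonic. With that treatment the saddle point sits at a barrier of 37.4 kcal/mol at ωB97M-V/def2-TZVP//B3LYP-D3(BJ)/def2-SVP in the gas phase, in free energy (low modes after Grimme, 1 atm), above the separated molecules. The matching shift: at B3LYP-D3(BJ)/def2-SVP in the gas phase, free energy (low modes after Grimme, 1 atm) in place of electronic energy raises the barrier, counted from the separated molecules, by 12.9 kcal/mol.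

Last switch, the standard state. The harmonic treatment now gives a barrier of 34.2 kcal/mol at ωB97M-V/def2-TZVP//B3LYP-D3(BJ)/def2-SVP in the gas phase, in free energy (harmonic, 1 M), above the separated molecules. The Grimme treatment gives a barrier of 35.5 kcal/mol at ωB97M-V/def2-TZVP//B3LYP-D3(BJ)/def2-SVP in the gas phase, in free energy (low modes after Grimme, 1 M), above the separated molecules. As a shift for that final case, at B3LYP-D3(BJ)/def2-SVP in the gas phase, free energy (low modes after Grimme, 1 M) in place of electronic energy raises the barrier, counted from the separated molecules, by 11.0 kcal/mol.

And where the step leads. The step has a -56.4 kcal/mol reaction energy at ωB97M-V/def2-TZVP//B3LYP-D3(BJ)/def2-SVP in the gas phase, in electronic energy, between the minima at the two ends of the path. It also has a -57.6 kcal/mol reaction energy at B3LYP-D3(BJ)/def2-SVP in the gas phase, in electronic energy, between the minima at the two ends of the path.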